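We begin with the bonds in this step, `COc1ccc(-c2ccc3c(n2)CCC[C:6]3=[O:1])cc1.[IrH+:4]<-1<-2<-3<-4<-5(<-[c]6(C)[c]1([c-]2([c]4(C)[c]36C)C)C)[N:5](CC[NH2:7]5)S(=O)(C)=O>>COc1ccc(-c2ccc3c(n2)CCC[C@@H:6]3[OH:1])cc1.[Ir+:4]<-1<-2<-3<-45(<-[c]6(C)[c]4([c]1(C)[c-]2([c]36C)C)C)[N:5](CC[NH:7]5)S(=O)(C)=O`: by the drawing, C6-H4 and O1-H7 form while Ir4-H4 and N7-H7 break. The change drawn is a transfer of two hydrogens, one from iridium and one from nitrogen, to a carbonyl group. On the organic partner, C6 carries O1 and sits in a ring fused to a pyridine, and that pyridine bears a methoxyphenyl group. In the starting complex Ir4 bears pentamethylcyclopentadienyl and a mesylated ethylenediamine. We also mark H4 on the metal, H7 on N7 and the mesyl group on N5. Coordinates and energies were obtained with OrbMol v2, which is a neural network potential. The charges drawn on the metal and on its ring cancel, and the complex is neutral. At the start and at the end the two molecules lie together as one complex. The aromatic ring on C6 faces the ring ligand of Ir4, and the opposite arrangement was not computed.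

The forecaster saw the drawing, the kind of step, the method and a note on the starting form, and no number. The forecaster reasoned that the five methyl groups on the ring ligand pushed density into the metal, which made H4 strongly hydridic, while the electron-poor pyridine activated C6 and the methoxyphenyl group gave a little back. The polarized N7-H7 bond already hydrogen-bonded to O1 at the start, so the partners seemed pre-organized and the barrier was counted from a held complex with no entropy penalty. The forecaster judged the transfer concerted but asynchronous, with H4 moving well over to C6 while H7 lagged on N7 as O1 gathered negative charge. A weak attractive contact between the ring on C6 and the methylated ligand seemed to ease the saddle, and the fused ring left C6 fairly open, so the forecaster settled on a low barrier. For the overall energy, the forecaster reasoned that the loss of the carbonyl pi bond, of conjugation with the pyridine and of the metal-hydride bond stood against the new carbon-hydrogen and oxygen-hydrogen bonds, pi donation from N7 into the unsaturated metal and a hydrogen bond from the alcohol to the basic amido N7. The mesyl group on N5 curbed that nitrogen's donation and left the work to N7, and these terms seemed almost to cancel, with a slight downhill lean. At the saddle, the forecaster pictured Ir4-H4 as only partly stretched and C6-H4 as still long.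

We take the hydride first. Ir4-H4 goes from 1.59 Å in the first minimum to 1.85 Å at the saddle. The forecast of 1.72 Å for Ir4-H4 at the saddle point was 0.13 Å too short. At the transition state C6-H4 is 1.27 Å, in the second minimum 1.10 Å. The guess for C6-H4 at the transition state, 1.52 Å, proved 0.25 Å too long. At the saddle point the hydride lies nearer to carbon than to the metal but still bridges both, and the proton is on the move. Then we follow H7 on its way from N7 to O1. N7-H7 moves from 1.02 Å in the first minimum to 1.20 Å at the transition state. In the second minimum O1-H7 reads 0.97 Å. No length is given for O1-H7 in the transition structure, where the method is less sure. The angle N7-H7-O1 is 166° at the transition state, and the angle Ir4-H4-C6 is 151° at the saddle point. We turn to the carbonyl carbon and its oxygen. At the saddle point O1-C6 reads 1.32 Å; it is 1.22 Å in the first minimum and 1.41 Å in the second minimum. We finish the geometry with the chelate nitrogens. Ir4-N7 goes from 2.14 Å through 2.08 Å in the transition state to 1.97 Å, and Ir4-N5 passes from 2.13 Å through 2.10 Å at the transition state to 2.02 Å.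

We now leave the lengths for the energies. OrbMol v2 aims to copy ωB97M-V/def2-TZVPD, and a small network taught at this level on like steps corrected the electronic energies. We write the energies on the board. Values are gas-phase electronic energy, measured from the starting form. The step passes through a saddle point 24.1 kcal/mol above the start. One conformer and arrangement of the partners was followed, and a lower one is not ruled out. The guess for the barrier, 9.0 kcal/mol, turned out 15.1 kcal/mol too low. The end lies 9.5 kcal/mol above the start. The guess for end minus start, -1.0 kcal/mol, lay 10.5 kcal/mol too low. We also write down a return barrier of 14.6 kcal/mol. Zero-point energy is missing from the electronic energies, while a hydrogen moves in this step.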